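Start with the frontier orbitals, and with what they belong to: partner A is `C[c:8]1nc[cH:3][n:7][n:2]1`, which bears N2, C3, N7 and C8, and partner B is `[CH:9]#[C:5]c1ccc(OC)cc1`, which bears C5 and C9. The calculation places the HOMO of partner A at -6.4 eV at B3LYP-D3(BJ)/def2-SVP and the LUMO of partner A at -2.1 eV at B3LYP-D3(BJ)/def2-SVP. Beside them stand the HOMO of partner B at -6.0 eV at B3LYP-D3(BJ)/def2-SVP and the LUMO of partner B at -0.7 eV at B3LYP-D3(BJ)/def2-SVP. Those levels say nothing yet about bonds. One thing can be asked of them: which partner gives electrons? A pairing of orbitals has to be chosen, and the gap from the HOMO of partner B to the LUMO of partner A at B3LYP-D3(BJ)/def2-SVP, 3.8 eV, is smaller than the gap from the HOMO of partner A to the LUMO of partner B at B3LYP-D3(BJ)/def2-SVP, 5.7 eV. That is a statement about orbitals alone, so the question stays open until the atoms have been looked at.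

What has to happen can be read from the drawing: `C[c:8]1nc[cH:3][n:7][n:2]1.COc1ccc([C:5]#[CH:9])cc1>>COc1ccc(-[c:5]2[cH:3]cn[c:8](C)[cH:9]2)cc1.[N:7]#[N:2]`. Four bonds are at stake. C8-C9 and C3-C5 form; C8-N2 and N7-C3 break, and N2 and N7 leave as dinitrogen. Which groups sit on the reacting atoms? The methyl group stands on C8 and the benzene ring with its methoxy group on C5, while C3 and C9 each carry a hydrogen. The step drawn here, read from left to right, is a Diels-Alder reaction of a triazine or pyridazine with an alkyne in which dinitrogen leaves in the same kinetic step. From the saddle point the path followed at this level leads down to the aromatic ring and dinitrogen and passes the bicyclic adduct's geometry without stopping at a minimum. Do the two new bonds grow in step? Does the ring give way while they form? Nothing in the drawing settles either question.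

So look at the saddle point itself. The optimised structure shows lengths of 2.05 Å for C8-C9 and 2.29 Å for C3-C5 and 1.40 Å for C8-N2 and 1.37 Å for N7-C3 at the transition state. Against the two ring bonds stand C8-N2 measuring 1.34 Å at the reactant end of the path and N7-C3 measuring 1.33 Å. The finished ring has C8-C9 measuring 1.40 Å at the product end of the path and C3-C5 measuring 1.40 Å. Lengths alone leave the electrons unaccounted for, and here a definition is needed: the charges are IAO charges and the bond orders are of Wiberg's kind, in the IAO basis, at B3LYP-D3(BJ)/def2-SVP. Has charge moved? For partner B the path has a charge of -0.26 e on C9 at the reactant end of the path and a charge of -0.20 e on C9 at the transition state. For partner A it has a charge of 0.26 e on C8 at the reactant end of the path and a charge of 0.23 e on C8 at the transition state.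

How far has the whole change come? The four forming and breaking bonds have made 20% of their change in bond order on average, and the saddle point is early. How evenly is that change shared among the bonds? The calculation has a synchronicity of 0.85 at the transition state. What shape does the path take? The path runs in two stages through a single transition state, with no minimum between them. As for the sequence, along the path C8-C9 changes before C8-N2, and along the path N7-C3 lags behind C3-C5. What moves at the crossing itself? The saddle point has a single imaginary frequency of 509i cm-1. C8-C9 makes up 60% of the stretching of the four forming and breaking bonds in the imaginary mode, and C3-C5 makes up 37% of the stretching of the four forming and breaking bonds in the imaginary mode.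

Only now does the height of the climb make sense as a question, and its terms must be fixed: unless the sentence names something else, read every energy as enthalpy at ωB97M-V/def2-TZVP on geometries from B3LYP-D3(BJ)/def2-SVP in the gas phase and every barrier as measured from the complex of the two partners. The calculation arrives at a 27.3 kcal/mol barrier at ωB97M-V/def2-TZVP//B3LYP-D3(BJ)/def2-SVP in the gas phase, in enthalpy, above the complex of the two partners. What does it cost to bend each partner into shape? The electronic distortion energy of partner A at B3LYP-D3(BJ)/def2-SVP in the gas phase, 23.3 kcal/mol, is larger than that of partner B, 12.9 kcal/mol. Against that cost stands an electronic interaction energy of -16.1 kcal/mol between the two distorted partners at the transition state at B3LYP-D3(BJ)/def2-SVP in the gas phase. One question remains: where does the step end? The path closes with a reaction energy of -95.7 kcal/mol at ωB97M-V/def2-TZVP//B3LYP-D3(BJ)/def2-SVP in the gas phase, in enthalpy, between the minima at the two ends of the path.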